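Trust only what can be read off, and start at the reactant end of the path, where two separate molecules stand and each bond is still as drawn. One is the azide `N#Cc1cccc([N:4]=[N+:8]=[N-:1])c1`, the other the alkyne `[CH:7]#[C:5]C1CC1`. Check the azide atom by atom. N4 carries the benzene ring and is doubly bonded to N8. N8 bears a formal positive charge and is doubly bonded to N1, which bears a formal negative charge. The cyano group stands meta to N4 on that ring. Now check the alkyne. C5 carries the cyclopropyl ring, C7 carries the one hydrogen, and a triple bond joins C5 and C7. With every label in place, the step reads `N#Cc1cccc([N:4]=[N+:8]=[N-:1])c1.C1CC1[C:5]#[CH:7]>>N#Cc1cccc(-[n:4]2[n:8][n:1][c:5](C3CC3)[cH:7]2)c1`. As drawn, from left to right, this step is a 1,3-dipolar cycloaddition of an azide to an alkyne.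

The labels say which atoms meet. Two bonds form: N4-C7 and N1-C5. Nothing is drawn as breaking. The product holds one new ring of five atoms. Its members are N4, N8, N1, C5 and C7, with the cyclopropyl ring on C5 and the hydrogen still on C7. The benzene ring, the cyano group and the cyclopropyl ring stand in the product as they stood in the reactants.

The drawing ends there. Energies and distances have to come from the calculation, and two conventions apply. From here on, energies are given in electronic energy at B3LYP-D3(BJ)/def2-SVP in the gas phase and a barrier is counted from the complex of the two partners, unless something else is named. For every statement on bonds, bond orders are Wiberg bond orders in the IAO basis.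

Start with the place of the saddle: where does the transition state lie? In the calculation, 31% of the stretch of the path in which the bonds change lies before the transition state. And how far apart do N4 and C7, and N1 and C5, stand there? The point at 31% of the stretch of the path in which the bonds change has an electronic energy at B3LYP-D3(BJ)/def2-SVP in the gas phase of 20.3 kcal/mol above the complex of the two partners, with 2.23 Å for N4-C7 (bond order 0.26), 2.15 Å for N1-C5 (0.30). How high is the barrier? The calculation gives a barrier of 20.3 kcal/mol above the complex of the two partners, in electronic energy at B3LYP-D3(BJ)/def2-SVP in the gas phase. Beside it stands a barrier of 24.8 kcal/mol above the complex of the two partners, in electronic energy at ωB97M-V/def2-TZVP//B3LYP-D3(BJ)/def2-SVP in the gas phase. How far have the two forming bonds come at the transition state? At the transition state the two forming bonds stand, on average, at 22% of their change in bond order; under 40% counts as early and over 60% as late, so it is early; the per cent of the stretch measures something else, the place on the way. The path runs in one stage.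

Now take N4-C7 and N1-C5 once more: what lengths and bond orders do they reach close to the end of the stretch? The point at 97% of the stretch of the path in which the bonds change has an electronic energy at B3LYP-D3(BJ)/def2-SVP in the gas phase of 38.9 kcal/mol below the complex of the two partners, with 1.51 Å for N4-C7 (bond order 1.12), 1.41 Å for N1-C5 (1.22). From the point at 97% of that stretch the energy has 25.3 kcal/mol yet to fall to the minimum at the product end of the path. The step as a whole has a -64.2 kcal/mol reaction energy between the minima at the two ends of the path, in electronic energy at B3LYP-D3(BJ)/def2-SVP in the gas phase.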